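Read from the drawn reaction `COC(OC)[C:2]#[N+:6][CH-:4][C:7](C)=[CH2:3]>>COC(OC)[C:2]1=[N:6][CH:4]=[C:7](C)[CH2:3]1`, one bond has to be made and none has to be broken: C2-C3 forms. Around it the skeleton reorganises, as C2-N6 drops from a triple to a double bond, C7-C3 drops to a single bond and C4-C7 rises to a double bond. The reactant is an open chain that runs from C2 through N6 and C4 to C7 and ends at the methylene carbon C3, with a positive formal charge on N6 and a negative one on C4. The product carries no formal charges and is a ring of five atoms, four of carbon and one of nitrogen. The dimethoxymethyl group stays on C2 and the methyl group stays on C7.

As drawn, from left to right, this step is a 1,5-electrocyclisation of a C-vinyl nitrile ylide.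

How high is the barrier to this closure? And which number deserves that name, when one and the same saddle point can be quoted in several kinds of energy, at several levels and in several media? An answer begins with a convention. The level is ωB97M-V/def2-TZVP//B3LYP-D3(BJ)/def2-SVP in the gas phase and the energies are given in electronic energy, unless something else is named; a barrier is counted from the reactant at its lowest located minimum. On that footing the calculation finds a barrier above the reactant at its lowest located minimum, in electronic energy at ωB97M-V/def2-TZVP//B3LYP-D3(BJ)/def2-SVP in the gas phase that comes to 10.5 kcal/mol. Zero-point energy is the next term, and with it the step has a barrier above the reactant at its lowest located minimum, in electronic energy with zero-point energy at ωB97M-V/def2-TZVP//B3LYP-D3(BJ)/def2-SVP in the gas phase that comes to 10.2 kcal/mol.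

The enthalpy of activation is the enthalpy of the saddle point minus that of the reactant, which puts the vibrational and thermal terms on top of the electronic energy. This saddle point has a barrier above the reactant at its lowest located minimum, in enthalpy at ωB97M-V/def2-TZVP//B3LYP-D3(BJ)/def2-SVP in the gas phase that comes to 9.7 kcal/mol. The barrier, counted from the reactant at its lowest located minimum, moves by 0.8 kcal/mol, which counts as about the same, when enthalpy takes the place of electronic energy at B3LYP-D3(BJ)/def2-SVP in the gas phase.

Free energy comes next, and the step shows a barrier above the reactant at its lowest located minimum, in free energy (harmonic, 1 atm) at ωB97M-V/def2-TZVP//B3LYP-D3(BJ)/def2-SVP in the gas phase that comes to 11.1 kcal/mol. The treatment of the low modes is the following choice, which leads to a barrier above the reactant at its lowest located minimum, in free energy (low modes after Grimme, 1 atm) at ωB97M-V/def2-TZVP//B3LYP-D3(BJ)/def2-SVP in the gas phase that comes to 10.7 kcal/mol. The standard state is the last choice of this kind. With it the step has a barrier above the reactant at its lowest located minimum, in free energy (harmonic, 1 M) at ωB97M-V/def2-TZVP//B3LYP-D3(BJ)/def2-SVP in the gas phase that comes to 11.1 kcal/mol, and the companion entry is a barrier above the reactant at its lowest located minimum, in free energy (low modes after Grimme, 1 M) at ωB97M-V/def2-TZVP//B3LYP-D3(BJ)/def2-SVP in the gas phase that comes to 10.7 kcal/mol. The barrier, counted from the reactant at its lowest located minimum, moves by 0.6 kcal/mol, which counts as about the same, when free energy (harmonic, 1 M) takes the place of electronic energy at B3LYP-D3(BJ)/def2-SVP in the gas phase.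

How far does the number move when the structures stay and the functional and basis set change? Level after level on the same structures (the saddle point and the minima on both sides, from B3LYP-D3(BJ)/def2-SVP), the barrier in electronic energy above the reactant at its lowest located minimum in the gas phase reads 12.0 kcal/mol at B3LYP-D3(BJ)/def2-SVP, 12.4 kcal/mol at B3LYP/6-31G(d), 11.7 kcal/mol at B3LYP-D3(BJ)/def2-TZVP, 12.2 kcal/mol at M06-2X/6-311+G(d,p) and 10.5 kcal/mol at ωB97M-V/def2-TZVP. Against the level of the geometry, in electronic energy in the gas phase, the change from B3LYP-D3(BJ)/def2-SVP to B3LYP/6-31G(d)//B3LYP-D3(BJ)/def2-SVP moves the barrier, counted from the reactant at its lowest located minimum, by 0.4 kcal/mol, which counts as about the same. In electronic energy in the gas phase, the change from B3LYP-D3(BJ)/def2-SVP to B3LYP-D3(BJ)/def2-TZVP//B3LYP-D3(BJ)/def2-SVP moves the barrier, counted from the reactant at its lowest located minimum, by 0.3 kcal/mol, which counts as about the same. In electronic energy in the gas phase, the change from B3LYP-D3(BJ)/def2-SVP to M06-2X/6-311+G(d,p)//B3LYP-D3(BJ)/def2-SVP moves the barrier, counted from the reactant at its lowest located minimum, by 0.2 kcal/mol, which counts as about the same.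

Two continuum models for each of two solvents close the survey. Going from the gas phase to a conductor-like polarizable continuum model of acetonitrile at B3LYP-D3(BJ)/def2-SVP, in electronic energy, moves the barrier, counted from the reactant at its lowest located minimum, by 0.2 kcal/mol, which counts as about the same, and going from the gas phase to the SMD (solvation model based on density) continuum model of acetonitrile at B3LYP-D3(BJ)/def2-SVP, in electronic energy, moves the barrier, counted from the reactant at its lowest located minimum, by 0.3 kcal/mol, which counts as about the same. Going from the gas phase to a conductor-like polarizable continuum model of toluene at B3LYP-D3(BJ)/def2-SVP, in electronic energy, moves the barrier, counted from the reactant at its lowest located minimum, by 0.1 kcal/mol, which counts as about the same, and going from the gas phase to the SMD (solvation model based on density) continuum model of toluene at B3LYP-D3(BJ)/def2-SVP, in electronic energy, moves the barrier, counted from the reactant at its lowest located minimum, by 0.4 kcal/mol, which counts as about the same.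

Where does the step lead? The closure has a reaction energy between the minima at the two ends of the path, in electronic energy at B3LYP-D3(BJ)/def2-SVP in the gas phase that comes to -42.1 kcal/mol. The closure shows a reaction energy between the minima at the two ends of the path, in electronic energy at ωB97M-V/def2-TZVP//B3LYP-D3(BJ)/def2-SVP in the gas phase that comes to -50.0 kcal/mol.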